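What the forecaster had in hand was the drawing of the reaction and the list of bonds that change, and it saw no number of the calculation. The drawing is `c1ccc(O[C:8]([CH:3]=[C:5]=[O:2])=[O:10])cc1.C[C:9](CF)=[O:6]>>C[C@@:9]1(CF)[O:10][C:8](Oc2ccccc2)=[CH:3][C:5](=[O:2])[O:6]1`. The step drawn here, read from left to right, is a [4+2] cycloaddition of an alpha-oxoketene with a carbonyl compound to a 1,3-dioxin-4-one. Partner A is `[O:2]=[C:5]=[CH:3][C:8](=[O:10])Oc1ccccc1`, which bears O2, C3, C5, C8 and O10, and partner B is `C[C:9](=[O:6])CF`, which bears O6 and C9. The product is drawn with a six-membered ring. Two bonds form, O10-C9 and C5-O6. C9-O6 drops to a single bond, and so do C3-C5 and O10-C8, while C8-C3 rises to a double bond.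

The forecaster reasoned that the ketene carbon C5 would be strongly electrophilic and that the ketone oxygen O6 would attack it readily. It expected C5-O6 to be short already at the transition state. O10 would have to add to the weakly electrophilic ketone carbon C9, so the forecaster expected O10-C9 to stay long at that point. The forecaster reasoned that the fluoromethyl group on C9 would take electron density from O6 and would raise the barrier. It reasoned that ketones should be poorer partners than aldehydes. The forecaster thought that one advanced bond and one barely started bond would make a central transition state.

Now to the calculated path. The path has a single stage, and its saddle point has a single imaginary frequency of 236i cm-1. The ketone oxygen comes up to the ketene carbon with a C5-O6 distance of 1.82 Å at the transition state. The forecast of 1.78 Å for C5-O6 is 0.04 Å shorter than the calculated value and counts as a hit. The other new contact, between the ester carbonyl oxygen and the ketone carbon, stands at an O10-C9 distance of 2.13 Å. The forecast of 2.20 Å for O10-C9 is 0.07 Å longer than the calculated value and counts as a hit. For scale, the finished ring has an O10-C9 distance of 1.45 Å at the product end of the path and a C5-O6 distance of 1.40 Å.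

A distance is one measure, and the electrons give another. The charges are IAO charges and the bond orders are of Wiberg's kind, in the IAO basis, at B3LYP-D3(BJ)/def2-SVP. The calculation assigns a C5-O6 bond order of 0.39 at the transition state and an O10-C9 bond order of 0.19. C5-O6 has covered 42% of the way to its product bond order, and O10-C9 has covered 22% of the way to its product bond order. On average the two forming bonds stand at 32% of their change in bond order. The blind forecast that the transition state would be central does not hold: this is an early transition state.

Inside partner A, the saddle point has a C8-C3 bond order of 1.21 at the transition state, a C3-C5 bond order of 1.41 and an O10-C8 bond order of 1.55. The carbonyl of partner B shows a C9-O6 bond order of 1.55.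

Which way does charge run between the two molecules? Partner B has given up 0.16 e of charge at the transition state, and partner A has taken up 0.16 e of charge at the transition state. On the orbital side, the gap from the HOMO of partner B to the LUMO of partner A at B3LYP-D3(BJ)/def2-SVP, 5.3 eV, is smaller than the gap from the HOMO of partner A to the LUMO of partner B at B3LYP-D3(BJ)/def2-SVP, 5.9 eV.

That leaves the energy, which is what a chemist planning this step wants to see. Unless something else is named, an energy here is an electronic energy at ωB97M-V/def2-TZVP on geometries from B3LYP-D3(BJ)/def2-SVP in the gas phase, and a barrier is counted from the separated molecules. Getting the first molecule into shape costs 19.4 kcal/mol of electronic energy to distort partner A into its transition-state shape at B3LYP-D3(BJ)/def2-SVP in the gas phase. The ketone asks for 4.9 kcal/mol of electronic energy to distort partner B into its transition-state shape at B3LYP-D3(BJ)/def2-SVP in the gas phase. Against those costs stands an electronic interaction energy of -24.5 kcal/mol between the two distorted partners at the transition state at B3LYP-D3(BJ)/def2-SVP in the gas phase. The whole step comes with a reaction energy of -18.5 kcal/mol in electronic energy between the separate, relaxed molecules of the two sides at ωB97M-V/def2-TZVP//B3LYP-D3(BJ)/def2-SVP in the gas phase. The climb itself comes to a barrier of 5.0 kcal/mol in electronic energy above the separated molecules at ωB97M-V/def2-TZVP//B3LYP-D3(BJ)/def2-SVP in the gas phase. The blind forecast of 21.0 kcal/mol for the barrier in electronic energy above the separated molecules at ωB97M-V/def2-TZVP//B3LYP-D3(BJ)/def2-SVP in the gas phase lies 16.0 kcal/mol over the calculated value.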